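Two methyl groups sit on one alkene carbon and a pyridine ring on the other, and the small partner ends in a bare methylene carbon: `[CH2:8]=[S+:9][O-:3].C[C:5](C)=[CH:1]c1cccnc1>>C[C:5]1(C)[CH2:8][S:9][O:3][C@H:1]1c1cccnc1`.

As drawn, from left to right, this step is a 1,3-dipolar cycloaddition of a sulfine (a thiocarbonyl oxide) to an alkene.

The left side holds two molecules. In the sulfine, `[CH2:8]=[S+:9][O-:3]`, the methylene carbon C8 is doubly bonded to S9, which bears a formal plus charge, and O3 bears a formal minus charge. In the alkene, `C[C:5](C)=[CH:1]c1cccnc1`, C5 carries the two methyl groups. C1 carries one hydrogen and the pyridine ring, attached through the ring carbon that has one carbon between it and the ring nitrogen. The right side holds one molecule, `C[C:5]1(C)[CH2:8][S:9][O:3][C@H:1]1c1cccnc1`, a saturated ring of five atoms with sulfur and oxygen as neighbours. Two bonds form: C8-C5 joins the methylene carbon to the carbon with the methyl groups, and O3-C1 joins the oxygen to the carbon with the pyridine ring. Each new bond links an end of the three-atom chain to an alkene carbon, and S9, the middle atom of that chain, takes part in neither. C8-S9 drops to a single bond, and C5-C1 drops to a single bond. S9 and O3 carry no formal charge on the right side. C5 is a quaternary carbon there, and C1 carries four different groups and is drawn as one mirror-image form.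

Both reaction energies are taken between the separate, relaxed molecules of the two sides, the reactant side's energy being taken off the product side's; throughout this class two molecules become one; a single level serves throughout, B3LYP-D3(BJ)/def2-SVP in the gas phase, for geometries and harmonic frequencies too; 298.15 K, every species an ideal gas at 1 atm. This step's reaction energy is -43.8 kcal/mol in electronic energy and -25.1 kcal/mol in free energy: a correction of +18.7 kcal/mol. By itself the entropy term is +15.0 kcal/mol: of two molecules' translation and rotation only one molecule's is left in the product; beside the entropy term stands +3.7 kcal/mol of zero-point energy and thermal enthalpy. For the 22,021 computed steps of whatever class in which two molecules become one, the largest with 28 non-hydrogen atoms, the median of the corrections is +18.1 kcal/mol and four in five fall between +16.1 kcal/mol and +19.7 kcal/mol; so a step of no known class is estimated by its electronic reaction energy plus 18.1 kcal/mol, with 2.0 kcal/mol as the margin. That margin comes from the classes counted, most of them cycloadditions, and does not hold for every class: many steps that join two molecules add only about 15 kcal/mol. Set apart as this class, 512 counted steps show a median correction of +18.6 kcal/mol, with +17.7 kcal/mol to +19.7 kcal/mol for four in five; this step lies inside that range. The finer rule puts the reaction energy in free energy of a further step of the class at its electronic reaction energy plus 18.6 kcal/mol, margin 1.1 kcal/mol (how far that range reaches from its median); neither margin says how accurate a reaction energy is at this level: each measures the spread of the correction. Worked on this step, the rule by the count of molecules gives -25.7 kcal/mol; computed: -25.1 kcal/mol; 0.6 kcal/mol apart, inside the count's margin of 2.0 kcal/mol. With the class's median instead, -43.8 kcal/mol plus 18.6 kcal/mol makes -25.2 kcal/mol, 0.1 kcal/mol away from the computed -25.1 kcal/mol, inside the class's margin of 1.1 kcal/mol; of the two the class's rule lands nearer. A basis as small as def2-SVP describes oxidised sulfur poorly. On the same geometries the more reliable ωB97M-V/def2-TZVP gives this step an electronic reaction energy of -35.9 kcal/mol.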